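The reactant is an allyl vinyl ether: a butenyl group with a terminal methyl, joined through its methylene carbon to an oxygen that carries a vinyl group with fluorine at the outer carbon. The labelled reaction is `C/[CH:6]=[CH:7]\[CH2:1][O:9]/[CH:8]=[CH:3]/F>>C[C@H:6]([CH:7]=[CH2:1])[C@H:3](F)[CH:8]=[O:9]`. In the drawn product, an aldehyde with a vinyl group, one carbon-carbon bond is new and one carbon-oxygen bond is gone: C3-C6 forms and O9-C1 breaks. The reacting atoms make a ring of six atoms at the transition state, in the boat shape.

In the order reactant end of the path, transition state, product end, the bonds that change have these Wiberg orders (IAO basis, at B3LYP-D3(BJ)/def2-SVP): C3-C6 0.00, 0.24, 0.95; O9-C1 0.94, 0.35, 0.00; C8-O9 1.05, 1.44, 1.94; C1-C7 1.02, 1.43, 1.97; C3-C8 1.81, 1.46, 0.96; C7-C6 1.92, 1.51, 1.01. O9-C1 joins the ether oxygen to the allylic methylene carbon, while C3-C6 joins the fluorine-bearing vinyl carbon to the methyl-bearing alkene carbon; of the bonds that form or break, O9-C1, which breaks, has come furthest at the transition state, 63% of its change in bond order, and C3-C6, which forms, least, 25%. The synchronicity at the transition state is 0.56: it is counted only over the bonds that form or break (C3-C6 and O9-C1), not over those that only change their order, and 1 would mean that all of them have gone through the same share of their change in bond order. In the mode that belongs to the single imaginary frequency of 362i cm-1 at the transition state, O9-C1 has the largest share of the stretching of the two forming and breaking bonds: 59%.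

In e, and once more in the order reactant end of the path, transition state, product end, the labelled atoms bear these IAO charges, at B3LYP-D3(BJ)/def2-SVP: C3 0.09, 0.10, 0.14; C8 0.01, 0.11, 0.26; O9 -0.33, -0.43, -0.36; C1 -0.04, -0.15, -0.29; C7 -0.18, -0.17, -0.14; C6 -0.11, -0.06, -0.10. C8 is the vinyl carbon bonded to the ether oxygen, and it becomes the aldehyde carbon of the product; in the calculation, on the way to the transition state C8 has become more positive by 0.10 e: the largest such shift among the labelled atoms. C8 is bonded directly to O9 and sits next to the O9-C1 bond, on the vinyl side of the oxygen. For the passage of the fluorinated allyl vinyl ether through this boat transition state the calculation gives a barrier in electronic energy above the reactant at its lowest located minimum at ωB97M-V/def2-TZVP//B3LYP-D3(BJ)/def2-SVP in the gas phase that comes to 35.4 kcal/mol.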